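Question: for the step `C[C:8](=[O:1])[C@@H:2](CC#N)[Si:3](C)(C)C>>C/[C:8]([O:1][Si:3](C)(C)C)=[CH:2]/CC#N`, where on its path does the transition state lie, and how high is the barrier?

Start from the left-hand structure. Si3 carries three methyl groups, and its fourth bond goes to C2. C2 is a stereocentre: it bears one hydrogen and a cyanomethyl chain, and it is joined to C8. C8 is the carbonyl carbon, with a methyl group and O1 as its other partners. The silicon atom is therefore bonded to the carbon next to the carbonyl group, and O1 stands two bonds away from C2.

Now the right-hand structure. Si3, with its three methyl groups, is bonded to O1, and O1 is bonded to C8. C2 and C8 are joined by a double bond. C2 still bears its hydrogen and its cyanomethyl chain, and the stereocentre at C2 is gone as drawn. The cyano group and the methyl group on C8 stay as they were.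

As drawn, Si3-O1 forms and Si3-C2 breaks. C2-C8 gains double-bond character, and C8-O1 drops to a single bond. The silicon atom thus moves between two atoms, C2 and O1, that are linked through C8.

As drawn, from left to right, this step is a 1,3-shift of a silyl group from carbon to oxygen.

For the path, what follows is electronic energy at B3LYP-D3(BJ)/def2-SVP in the gas phase wherever nothing else is named, with each barrier counted from the minimum at the reactant end of the path. By bond order is meant the Wiberg bond order in the IAO basis. Along the path the bonds change in one stage.

Where does the transition state lie? The transition state lies at 53% of the stretch of the path in which the bonds change.

How far have the bond changes come at that structure? Judged by how far the bond changes have come at the transition state, 55% on average (under 40% early, over 60% late), the transition state is central; the per cent of the stretch says where it lies on the way, which is another measure.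

At Si3 the two bonds to look at are Si3-O1 and Si3-C2: 53% into the stretch of the path in which the bonds change, the electronic energy at B3LYP-D3(BJ)/def2-SVP in the gas phase stands at 38.1 kcal/mol above the minimum at the reactant end of the path; Si3-O1 is 1.98 Å long (bond order 0.41), Si3-C2 is 2.36 Å long (0.35).

How high is the barrier? The calculation gives a barrier in electronic energy above the minimum at the reactant end of the path at B3LYP-D3(BJ)/def2-SVP in the gas phase that comes to 38.1 kcal/mol. Beside it stands a barrier in electronic energy above the minimum at the reactant end of the path at ωB97M-V/def2-TZVP//B3LYP-D3(BJ)/def2-SVP in the gas phase that comes to 34.8 kcal/mol.

Back to Si3 and its bonds to O1 and C2: 99% into the stretch of the path in which the bonds change, the electronic energy at B3LYP-D3(BJ)/def2-SVP in the gas phase stands at 17.6 kcal/mol above the minimum at the reactant end of the path; Si3-O1 is 1.76 Å long (bond order 0.69), Si3-C2 is 2.87 Å long (0.03). At 99% of that stretch the path is not yet at its end: the energy there lies 26.4 kcal/mol above the minimum at the product end of the path. The step comes with a -8.8 kcal/mol reaction energy in electronic energy between the minima at the two ends of the path at B3LYP-D3(BJ)/def2-SVP in the gas phase.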